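Methyl groups and methyl ester groups sit on or next to the reacting atoms of `COC(=O)[C:9]#[N+:8][N-:2]C.COC(=O)C[C:4]#[C:5]C>>COC(=O)C[c:4]1[n:2](C)[n:8][c:9](C(=O)OC)[c:5]1C`. As drawn, from left to right, this step is a 1,3-dipolar cycloaddition of a nitrile imine to an alkyne. The nitrile imine on the left is an open chain of C9, N8 and N2. C9 is triply bonded to N8 and carries a methyl ester group through the carbonyl carbon of that ester. N8 bears the formal positive charge. N2 bears the formal negative charge and a methyl group. The alkyne on the left has its triple bond between C4 and C5, with a methyl group on C5 and, on C4, a methylene carbon that is bonded to the carbonyl carbon of another methyl ester group. The product on the right is a pyrazole, a ring of five atoms with no formal charges, running from C4 through N2, N8, C9 and C5 and back to C4. Two bonds form: C9-C5 joins the ester-bearing carbon of the nitrile imine to the methyl-bearing carbon of the alkyne, and N2-C4 joins the methyl-bearing nitrogen to the alkyne carbon that holds the methylene carbon. As drawn, no bond breaks. C9-N8 and C5-C4 are triple bonds on the left, and on the right both are bonds of the ring. In the product, the methyl group on N2 and the methylene carbon on C4 stand on neighbouring ring atoms, as do the ester group on C9 and the methyl group on C5. N8 is the one ring atom that carries no group. Only the level of the energy changes: the geometries are those of B3LYP-D3(BJ)/def2-SVP; electronic energies in the gas phase are used throughout; a reaction energy is the difference between the separate, relaxed molecules of the two sides. The reaction energy of this step is -114.6 kcal/mol at B3LYP-D3(BJ)/def2-SVP, -104.8 kcal/mol at B3LYP-D3(BJ)/def2-TZVP: the reaction energy shifts by +9.8 kcal/mol. Among the 384 steps counted for this class, the same change of level shifts the reaction energy by +8.7 kcal/mol in the median, by +7.9 kcal/mol to +10.2 kcal/mol in eight of ten; this step is among those counted and lies inside that span. For a further step in this class, add 8.7 kcal/mol to the value at B3LYP-D3(BJ)/def2-SVP, and the result estimates its reaction energy at B3LYP-D3(BJ)/def2-TZVP, give or take 1.5 kcal/mol, as far as that span reaches from the median; the margin is on the shift between the two levels alone, not on how accurate either level is. This step by the rule: -114.6 kcal/mol plus 8.7 kcal/mol comes to -105.9 kcal/mol, against -104.8 kcal/mol at B3LYP-D3(BJ)/def2-TZVP; 1.1 kcal/mol apart, inside the margin.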